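At the reactant end of the path the two partners stand side by side with every bond still as drawn. One is `c1ccc([N+:1](=[CH2:3])[O-:2])cc1`, in which N1 carries a phenyl ring, a formal positive charge, a double bond to the methylene carbon C3 and a single bond to O2, which holds the formal negative charge. The other is `N#C[C:6](C#N)=[CH2:4]`, an alkene whose carbon C6 bears two cyano groups and whose other end, C4, is an unsubstituted methylene. The product, `N#C[C:6]1(C#N)[CH2:3][N:1](c2ccccc2)[O:2][CH2:4]1`, is a saturated ring of five atoms in which the phenyl group remains on N1 and both cyano groups remain on C6.

Reading the two sides against each other gives the bookkeeping. Two bonds form: C3-C6 is a new bond between carbons, and O2-C4 is a new bond between oxygen and the methylene end of the alkene. C3-N1 drops to a single bond, and C6-C4 drops to a single bond as well. In the transition state the reacting atoms form a ring of five atoms.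

Three questions are left open by the drawings. Do the two new bonds close in step, or does one run in front of the other? Where on the path does the transition state lie? How high is the barrier?

Two conventions are needed for what follows. Throughout, by bond order is meant the Wiberg bond order in the IAO basis. In addition, energies are given in electronic energy at B3LYP-D3(BJ)/def2-SVP in the gas phase, unless something else is named, and a barrier is counted from the complex of the two partners.

The place to begin looking is the near end of the stretch, and the quantities to watch there are the two separations that are to become ring bonds. In the calculation, 2% into the stretch of the path in which the bonds change, the electronic energy at B3LYP-D3(BJ)/def2-SVP in the gas phase stands at 1.0 kcal/mol above the complex of the two partners; C3-C6 is 2.82 Å long (bond order 0.06), O2-C4 is 2.26 Å long (0.17).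

With that starting geometry in view, the question of position can be taken up. On the computed path, the transition state lies at 43% of the stretch of the path in which the bonds change. A second description of the same saddle point goes by the bonds themselves: judged by how far the bond changes have come, the transition state is early.

The height of that saddle point is the next matter. The path's own profile has a 6.0 kcal/mol barrier in electronic energy above the complex of the two partners at B3LYP-D3(BJ)/def2-SVP in the gas phase. A single-point energy on the same geometries yields a 6.8 kcal/mol barrier in electronic energy above the complex of the two partners at ωB97M-V/def2-TZVP//B3LYP-D3(BJ)/def2-SVP in the gas phase.

Beyond the saddle point the same two contacts remain the thing to follow, now toward the product end, where the ring is to be compared with its drawn form. There, 97% into the stretch of the path in which the bonds change, the electronic energy at B3LYP-D3(BJ)/def2-SVP in the gas phase stands at 12.7 kcal/mol below the complex of the two partners; C3-C6 is 1.73 Å long (bond order 0.81), O2-C4 is 1.45 Å long (0.93).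

What remains is the question of sequence between the two ring-closing bonds, which the calculation settles for the path as a whole: along the path C3-C6 lags behind O2-C4.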